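Let us put the step on the board: `c1cccc(C(C2CCN(CC2)/C=N/C[CH:4]=[CH2:8])c2ccccc2)c1.c1c(ccc(c1)F)[C:6]#[N+:2][O-:7]>>C1CC(C(c2ccccc2)c2ccccc2)CCN1/C=N/C[C@H:4]1[CH2:8][C:6](=[N:2][O:7]1)c1ccc(F)cc1`.

The forecaster thought that the alkene here was only an allyl group. It reasoned that the double bond should feel the amidine nitrogen only weakly through the intervening methylene. This is a cycloaddition of a nitrile oxide to a terminal alkene.

Reading the board, we have C8 as the terminal carbon of the substrate and C4 as the carbon that bears the methylene. In the fluorophenyl nitrile oxide, C6 carries the aromatic ring, N2 stands next to it and O7 is the terminal atom. The substrate also carries a six-membered nitrogen ring, and that ring bears a carbon with two phenyl groups. In the product, C8-C6 and C4-O7 are new bonds, C8-C4 falls to a single bond, and C6-N2 falls from a triple to a double bond. The product carries a new five-membered ring.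

The forecaster was shown the drawings, the changing bonds, the method and what was asked, and no number. The forecaster reasoned that both new bonds would form in one step. It expected the two to be unequal at the saddle point. The forecaster argued that the dipole carbon had the larger orbital coefficient, and that the open methylene end could approach it easily. It expected C8-C6 to run ahead of C4-O7. It guessed a distance for each of the two.

For the barrier, the forecaster reasoned from simple nitrile oxides adding to ethylene-like alkenes. It assumed that the two partners here would begin in contact. The forecaster argued that the polar amidine and the two phenyl rings should hold the polar dipole. Some of that attraction should persist at the transition state. The forecaster judged that the pair might also have to come partly apart for the alkene to reach the dipole. It concluded that these effects would balance, and it guessed a single value for the barrier.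

Now we turn to the calculation. Both energies and geometries were computed with OrbMol v2, a neural network potential. The potential aims to copy ωB97M-V/def2-TZVPD. Energies and geometries both include a correction from a small network trained on similar steps at the potential's target DFT level. Values are gas-phase electronic energy, counted from the two partners' complex.

How high is the step? The computation gives a 28.0 kcal/mol barrier. The blind forecast of 15.0 kcal/mol for the barrier came out 13.0 kcal/mol too low. The step as drawn has an energy change of -37.2 kcal/mol, between the two end minima. The barrier is counted from one conformer and arrangement of the partners, and a lower one is not ruled out.

Next comes the geometry of the saddle point. Wiberg bond orders and charges are from GFN2-xTB. The optimised transition state has C8-C6 of length 2.18 Å. The forecast of 2.22 Å for C8-C6 lay 0.04 Å too long. That bond carries a bond order of 0.26 for C8-C6, and the product shows C8-C6 of length 1.50 Å in the path's last minimum.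

We also look at the bonds that the partners bring with them. The transition state has a bond order of 1.69 for C8-C4 at the saddle point, a bond order of 2.05 for C6-N2 and a bond order of 1.38 for N2-O7.

Now we take up C4-O7, and the product shows C4-O7 of length 1.45 Å at the path's end. The transition state has a bond order of 0.17 for C4-O7 at the saddle and a C4-O7 distance of 2.32 Å at the transition state. The guess of 2.41 Å for C4-O7 came out 0.09 Å too long.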